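Bonds at stake, in `CC[S@@:2]([CH2:9][CH3:5])=[N:8]C(=O)c1ccc(Br)cc1>>[CH2:5]=[CH2:9].CC[S:2][NH:8]C(=O)c1ccc(Br)cc1`: H5-N8 forms, H5-C5 and C9-S2 break. As drawn, from left to right, this step is a syn elimination of a sulfilimine over five centres, the nitrogen taking the beta hydrogen, giving an alkene and a sulfenamide.

The reactant is a single molecule, a sulfilimine, and its sulfur, S2, carries two ethyl groups and a drawn double link to nitrogen, N8. One of those ethyl groups is the reacting one: C9 is its methylene carbon, bound to S2, and C5 is its methyl end, with H5 as one of the three hydrogens there. N8 carries a benzoyl group in the reactant, its carbonyl carbon bound directly to N8, with a bromine para to that carbonyl on the six-membered benzene ring. No formal charge is drawn on any atom, on either side of the arrow.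

H5 passes from C5 to N8. C5-C9 rises to a double bond, and these two carbons leave as ethene, a separate molecule. The other product is the sulfenamide, where the link between sulfur and nitrogen is drawn single. Its sulfur has two neighbours, the methylene carbon of the remaining ethyl group and N8, and its nitrogen has three: sulfur, H5 and the carbonyl carbon.

Barriers are heights above the reactant at its lowest located minimum; every structure stays as optimised in the gas phase; a solvent model changes the energy alone; all barriers rest on electronic energies from B3LYP-D3(BJ)/def2-SVP. This step has a barrier of 25.9 kcal/mol in the gas phase and one of 29.2 kcal/mol in a conductor-like polarizable continuum model of acetonitrile: a change of +3.3 kcal/mol. Among the steps counted for the class, 75 in all, this change of medium moves the barrier by +3.2 kcal/mol in the median; +1.2 kcal/mol to +4.6 kcal/mol covers eight of ten steps; this step belongs to those counted and lies within that span. If a further step of this class is in question, its barrier in the gas phase plus 3.2 kcal/mol stands for the one in the conductor-like model of acetonitrile, in most cases within 2.0 kcal/mol, the farthest that the span runs from its median; no error of a continuum model is in that margin, only the spread of the shift; more than half of the median shift is margin here (2.0 kcal/mol of 3.2 kcal/mol): the direction carries to a further step, the size much less so. This step's barrier by the rule is 25.9 kcal/mol plus 3.2 kcal/mol, which is 29.1 kcal/mol; computed in the conductor-like model of acetonitrile, the barrier is 29.2 kcal/mol; the gap, 0.1 kcal/mol, lies inside the margin; the barrier in the gas phase, left as it is, lies 3.3 kcal/mol from the value computed in the conductor-like model of acetonitrile.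

How often such an estimate holds was counted on some computed cases of the class; for further cases it may hold less often.

With the geometries unchanged, a better level, ωB97M-V/def2-TZVP, gives this step a gas-phase barrier of 37.1 kcal/mol.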